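`COC(=O)[c:10]1[n:1][n:5][cH:3][n:2][n:6]1.CO[C:7]#[CH:4]`

Look first at what hangs on the reacting atoms. The six-membered ring holds four nitrogen atoms and two carbon atoms, C10 and C3. C10 carries the methyl ester group and C3 carries a hydrogen. In the alkyne, C7 carries the methoxy group through its oxygen, and C4, the other alkyne carbon, carries a hydrogen. The step as drawn is `COC(=O)[c:10]1[n:1][n:5][cH:3][n:2][n:6]1.CO[C:7]#[CH:4]>>COC(=O)[C@:10]12[N:1]=[N:5][C@H:3]([N:2]=[N:6]1)[C:7](OC)=[CH:4]2`. As drawn, from left to right, this step is a Diels-Alder reaction of an azine with an alkyne.

Two bonds form, C10-C4 and C3-C7. C4-C7 goes from a triple bond to a double bond, and in the drawn product N1-N5 and N6-N2 are double bonds.

From the structures alone, the forecaster reasoned that the four nitrogen atoms and the ester group should make the ring the electron-poor partner. The forecaster mistook C10 for the most electrophilic ring carbon, though the ester group on C10 makes the far carbon, C3, the more electrophilic one. It reasoned that the methoxy group would push electron density onto C4. On that mistaken view of C10, the best-matched pair would be C10 and C4, and the forecaster concluded that C10-C4 should change before C3-C7. Both bonds were still expected to form in one event, with one stage along the path and no intermediate. The forecaster reasoned that the activated ring and the methoxy group should make up for the weaker reactivity of an alkyne. The addition should be strongly exothermic, and the forecaster inferred that the transition state should be early.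

Now the calculation. Unless something else is named, an energy here is an electronic energy at B3LYP-D3(BJ)/def2-SVP in the gas phase and a barrier is counted from the complex of the two partners. By bond order is meant the Wiberg bond order in the IAO basis, by charge the IAO charge.

Where does the transition state lie? The transition state is reached at 40% of the stretch of the path in which the bonds change. The climb to that point comes out as a barrier of 19.9 kcal/mol at ωB97M-V/def2-TZVP//B3LYP-D3(BJ)/def2-SVP in the gas phase, in electronic energy, above the complex of the two partners. With the geometry's own method the same climb comes to a barrier of 18.1 kcal/mol at B3LYP-D3(BJ)/def2-SVP in the gas phase, in electronic energy, above the complex of the two partners. The blind forecast of 16.0 kcal/mol for the barrier in electronic energy above the complex of the two partners at B3LYP-D3(BJ)/def2-SVP in the gas phase was 2.1 kcal/mol too low. On the position of the transition state, the blind forecast that the transition state would be early holds: judged by how far the bond changes have come at the transition state, 28% on average (under 40% early, over 60% late), the transition state is early; the per cent of the stretch says where it lies on the way, which is another measure.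

Now C10 with C4 and C3 with C7: 50% into the stretch of the path in which the bonds change, the electronic energy at B3LYP-D3(BJ)/def2-SVP in the gas phase stands at 16.6 kcal/mol above the complex of the two partners; C10-C4 is 2.12 Å long (bond order 0.42), C3-C7 is 2.08 Å long (0.42). How do the two new bonds compare across the stretch? C10-C4 has made half of its change by 56% of the stretch of the path in which the bonds change, and C3-C7 has made half of its change by 55% of that stretch. Turning to the sequence, the blind forecast that C10-C4 would change before C3-C7 along the path stays open: the calculation does not settle it. The forecast that the path would run in one stage holds: along the path the bonds change in one stage.

Once more C10 with C4 and C3 with C7: 98% into the stretch of the path in which the bonds change, the electronic energy at B3LYP-D3(BJ)/def2-SVP in the gas phase stands at 31.3 kcal/mol below the complex of the two partners; C10-C4 is 1.60 Å long (bond order 0.96), C3-C7 is 1.54 Å long (0.95). At 98% of that stretch the path is not yet at its end: the energy there lies 13.3 kcal/mol above the minimum at the product end of the path. The calculation gives a reaction energy of -44.6 kcal/mol at B3LYP-D3(BJ)/def2-SVP in the gas phase, in electronic energy, between the minima at the two ends of the path.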